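`C[C:1][O:9]C.C[SiH:2](C)c1ccoc1`

Which bonds have to be made and which broken among C1, Si2 and H2? You read them off the step as drawn: `C[C:1][O:9]C.C[SiH:2](C)c1ccoc1>>C[C@@H:1]([O:9]C)[Si:2](C)(C)c1ccoc1`. As drawn, from left to right, this step is an insertion of a singlet carbene into the Si-H bond of a hydrosilane.

What stands on the left? Two molecules. The first, `C[C:1][O:9]C`, is the carbene: C1 is its divalent carbon, and it carries a methyl group and the oxygen O9 of a methoxy group. The second, `C[SiH:2](C)c1ccoc1`, is the hydrosilane: Si2 carries two methyl groups, a furan ring and H2. The furan ring is joined to Si2 through a carbon that is not next to the ring oxygen.

And on the right? One molecule, `C[C@@H:1]([O:9]C)[Si:2](C)(C)c1ccoc1`, a silane in which a new carbon substituent on Si2 has C1 as its attachment point. Which bonds are new? Two: C1-Si2 forms and C1-H2 forms. Which bond is gone? One: Si2-H2 breaks.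

What does this mean for the reacting atoms? You count two neighbours at C1 on the left and four on the right, all four of them different, and the product is drawn with a defined configuration at C1, its one stereocentre. At Si2 you count four neighbours on each side: H2 is among them on the left, C1 on the right.

Geometries, harmonic frequencies and energies are all computed at B3LYP-D3(BJ)/def2-SVP in the gas phase; both reaction energies are taken between the separate, relaxed molecules of the two sides, the reactant side's energy being taken off the product side's; the class is one in which two molecules become one. A correction of +5.0 kcal/mol leads from this step's reaction energy of -77.0 kcal/mol in electronic energy to -72.0 kcal/mol with zero-point energy. Zero-point energy is what vibrations hold even at absolute zero; where two molecules join, part of their translation and rotation turns into new vibrations, which add to the product side's zero-point energy. Over 22,029 computed steps of every class in which two molecules become one (up to 28 non-hydrogen atoms), +4.5 kcal/mol is the median correction, and from +3.4 kcal/mol to +5.6 kcal/mol lie four in five; a step of an unknown class can go by this: add 4.5 kcal/mol to its electronic reaction energy, give or take 1.1 kcal/mol. That count is mostly of cycloadditions, though, and a whole class of any kind can lie outside its margin. Within the class, over 39 counted steps, the correction has its median at +5.0 kcal/mol; +4.4 kcal/mol to +5.6 kcal/mol holds four of five; this step's own correction lies inside that range. The reaction energy with zero-point energy of a further step of this class is estimated by its electronic reaction energy plus 5.0 kcal/mol, the margin being 0.6 kcal/mol, as far as that range reaches from the median; the margins told here describe the correction's spread, not the reaction energy's accuracy. This step by the coarser rule: -72.5 kcal/mol, against -72.0 kcal/mol from the calculation, a gap of 0.5 kcal/mol, inside that rule's margin of 1.1 kcal/mol. With the class's median, -77.0 kcal/mol plus 5.0 kcal/mol, the estimate for this step, -72.0 kcal/mol, meets the computed value to the tenth; of the two the class's rule lands nearer.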